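The forecaster thought of an oxygen atom passing from a three-membered ring to a pyridine nitrogen on seeing `COc1cc[n:6]cc1.[CH2:4]1[O:8][O:1]1>>COc1cc[n+:6]([O-:8])cc1.[CH2:4]=[O:1]`. The step drawn here, read from left to right, is an oxidation of a pyridine at nitrogen to its N-oxide by a dioxirane. Partner A is `COc1cc[n:6]cc1`, which bears N6, and partner B is `[CH2:4]1[O:8][O:1]1`, which bears O1, C4 and O8. Partner A is a six-membered ring with one nitrogen and a methoxy group on the carbon opposite it. Partner B is a three-membered ring of one carbon and two oxygens. The drawing fixes the bookkeeping: N6-O8 forms, O8-O1 and O8-C4 break, and O1-C4 rises to a double bond. On the right of the arrow, O8 sits on N6 as the oxide, and C4 and O1 remain as formaldehyde.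

The forecaster pictured the lone pair on N6 attacking O8 along the axis of the weak O8-O1 bond. It reasoned that the methoxy group would push electron density into the ring and onto the nitrogen. That push should make N6 a better nucleophile and should lower the barrier. The forecaster argued that the nitrogen should approach the parent ring unimpeded, with only hydrogens on C4, and that the weak peroxide bond should break readily. From all this the forecaster concluded with a figure for the barrier above the encounter complex. It also reasoned that trading a peroxide for a carbon-oxygen double bond and a nitrogen-oxygen bond should release a great deal of energy. The transition state should therefore lie on the reactant side, and the forecaster judged it to be early. At that point N6-O8 should still be long, and O8-O1 should be only moderately stretched from a normal peroxide length. The forecaster attached a figure to each of these two distances.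

The geometry comes before any energy, and the peroxide link is the natural place to begin. In the optimised structures the ring starts with O8-O1 at 1.49 Å at the reactant end of the path, and the saddle point has O8-O1 at 1.94 Å at the transition state. The forecast of 1.80 Å for O8-O1 is 0.14 Å shorter than the calculated value and counts as a hit. The approach of the nitrogen is the next distance to examine, with N6-O8 at 1.78 Å. The forecast of 2.00 Å for N6-O8 is 0.22 Å longer than the calculated value. The other end of the path has N6-O8 at 1.27 Å at the product end of the path. The remaining ring bond stands at O8-C4 at 1.38 Å at the reactant end of the path, and the saddle point has O8-C4 at 1.45 Å at the transition state.

Lengths alone leave open how far each bond has travelled. In what comes next, by bond order is meant the Wiberg bond order in the IAO basis, by charge the IAO charge, at B3LYP-D3(BJ)/def2-SVP. N6-O8 has covered 41% of the way to its product bond order at the transition state, and O8-O1 has covered 55% of the way to its product bond order. O8-C4 has covered 13% of the way to its product bond order. The three forming and breaking bonds have made 36% of their change in bond order on average. The blind forecast that the transition state would be early holds: the transition state is early. The individual values at this structure are N6-O8 with a bond order of 0.51 at the transition state, O8-O1 with a bond order of 0.45 and O8-C4 with a bond order of 0.84. The carbon-oxygen bond that survives into formaldehyde appears as O1-C4 with a bond order of 1.19. The calculation assigns this structure a synchronicity of 0.67 at the transition state. Along the path the bonds change in one stage, and along the path O8-O1 changes before O8-C4.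

The electrons can be followed across the same structure. Partner A has given up 0.49 e of charge at the transition state, and partner B has taken up 0.49 e of charge at the transition state. Within partner B, the oxygen that stays with the carbon carries O1 with a charge of -0.23 e at the reactant end of the path, and the saddle point has O1 with a charge of -0.49 e at the transition state. The frontier orbitals give the direction of this flow a reference: the gap from the HOMO of partner A to the LUMO of partner B at B3LYP-D3(BJ)/def2-SVP, 6.1 eV, is smaller than the gap from the HOMO of partner B to the LUMO of partner A at B3LYP-D3(BJ)/def2-SVP, 7.1 eV.

The energies come last. The level is ωB97M-V/def2-TZVP//B3LYP-D3(BJ)/def2-SVP in the gas phase, the energies are given in electronic energy and a barrier is counted from the complex of the two partners, unless something else is named. The energy of the saddle point can be divided between the two partners and the contact between them. The electronic distortion energy of partner A at B3LYP-D3(BJ)/def2-SVP in the gas phase, 1.7 kcal/mol, is smaller than that of partner B, 32.7 kcal/mol. The 1.7 kcal/mol of electronic energy to distort partner A, the 32.7 kcal/mol of electronic energy to distort partner B and the electronic interaction energy of -25.6 kcal/mol between them add up to the barrier of 8.8 kcal/mol in electronic energy above the separated molecules at B3LYP-D3(BJ)/def2-SVP in the gas phase. For the step as a whole, the calculation places a reaction energy of -23.7 kcal/mol at ωB97M-V/def2-TZVP//B3LYP-D3(BJ)/def2-SVP in the gas phase, in electronic energy, between the minima at the two ends of the path. The climb to the saddle point comes out as a barrier of 24.2 kcal/mol at ωB97M-V/def2-TZVP//B3LYP-D3(BJ)/def2-SVP in the gas phase, in electronic energy, above the complex of the two partners. The blind forecast of 11.0 kcal/mol for the barrier in electronic energy above the complex of the two partners at ωB97M-V/def2-TZVP//B3LYP-D3(BJ)/def2-SVP in the gas phase lies 13.2 kcal/mol under the calculated value.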